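`FC(F)[C@@H:1]([CH:3]=[CH2:2])[O:8][C:7]#[N:5]`

I start with the bonds. N5-C2 forms. O8-C1 breaks. Those are the only two that are made or lost outright. The rest is a shuffle of bond orders around them.

The starting material is `FC(F)[C@@H:1]([CH:3]=[CH2:2])[O:8][C:7]#[N:5]`. C1 carries the difluoromethyl group, the vinyl group and the cyanate oxygen O8. O8 is tied to C7, and C7 is triply bonded to N5. The vinyl group runs from C3 out to the terminal methylene C2.

I trace the path atom by atom: C1, C3, C2, N5, C7, O8, and back to C1. The reacting atoms form a ring of six at the transition state.

Now the remaining bonds. C1-C3 rises to a double bond. C3-C2 drops to a single bond. C7-O8 rises to a double bond. N5-C7 drops to a double bond. The outcome is `FC(F)/[CH:1]=[CH:3]/[CH2:2][N:5]=[C:7]=[O:8]`, an isocyanate on C2, with the new alkene between C1 and C3.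

That fixes the step. How high is its saddle point? And does one saddle point carry one number, or several?

I need a convention before I quote anything: unless something else is named, an energy here is an electronic energy at ωB97M-V/def2-TZVP on geometries from B3LYP-D3(BJ)/def2-SVP in the gas phase, and a barrier is counted from the reactant at its lowest located minimum.

For this step I note a barrier in electronic energy above the reactant at its lowest located minimum at ωB97M-V/def2-TZVP//B3LYP-D3(BJ)/def2-SVP in the gas phase that comes to 18.9 kcal/mol.

What do other levels say on the same geometries? Side by side, the barrier in electronic energy above the reactant at its lowest located minimum in the gas phase, always with the saddle point and the minima on both sides as optimised at B3LYP-D3(BJ)/def2-SVP, comes to 14.4 kcal/mol at B3LYP-D3(BJ)/def2-SVP, 13.1 kcal/mol at B3LYP-D3(BJ)/6-31G(d), 15.4 kcal/mol at PBE0-D3(BJ)/def2-TZVP and 18.9 kcal/mol at ωB97M-V/def2-TZVP.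

Next I take each shift against the level that made the geometry. For the other small basis, in electronic energy in the gas phase, the change from B3LYP-D3(BJ)/def2-SVP to B3LYP-D3(BJ)/6-31G(d)//B3LYP-D3(BJ)/def2-SVP lowers the barrier, counted from the reactant at its lowest located minimum, by 1.4 kcal/mol. For the other functional, in electronic energy in the gas phase, the change from B3LYP-D3(BJ)/def2-SVP to PBE0-D3(BJ)/def2-TZVP//B3LYP-D3(BJ)/def2-SVP moves the barrier, counted from the reactant at its lowest located minimum, by 0.9 kcal/mol, which counts as about the same.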